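The forecaster could see two drawn structures, the bonds that change between them, and the level and medium at which an answer was wanted. It could see no energy, no optimised geometry and no bond order.

What do the drawings show? The reactant is `C/[CH:2]=[C:8](/O)[C@:9](C)(N)[CH:1]=O` and the product is `C[C@@H:2]([CH:1]=O)/[C:8](O)=[C:9](/C)N`. C1 is the carbon of the formyl group. In the reactant it is bonded to C9, which also bears a methyl group and the amino group. C9 is joined to C8, the carbon with the hydroxyl group, and C8 is doubly bonded to C2, which carries a methyl group and a hydrogen. In the product the formyl carbon is attached to C2. C9-C1 breaks and C1-C2 forms. C8-C2 drops to a single bond, and C9-C8 rises to a double bond. The four reacting atoms C1, C2, C8 and C9 make up a ring at the transition state.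

How did the forecaster get from there to a barrier? The forecaster reasoned that a carbon group bridging two atoms with one atom between them would be intrinsically difficult to move. It reasoned that the amino group on C9 and the hydroxyl group on C8 should help as donors, and that the carbonyl of the migrating group could take up the density handed to it. The forecaster concluded that the barrier would be brought down by these groups but would remain that of a difficult shift.

What did it think of the geometry? The forecaster pictured C1 bonded to both C2 and C9 at the transition state. It expected the forming bond to be the longer of the two there, since the product was thought to be well stabilised by its fully substituted double bond. The forecaster judged that the transition state would be central.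

Where does C1 stand at the saddle point? In the reactant minimum the optimised structure has a C9-C1 distance of 1.53 Å at the reactant end of the path, and once the migration is complete it has a C1-C2 distance of 1.51 Å at the product end of the path. Between these two the forming bond comes first: the saddle point shows a C1-C2 distance of 1.92 Å at the transition state. On this contact, the forecast of 2.20 Å for C1-C2 was 0.28 Å too long. The bond being given up is found with a C9-C1 distance of 1.90 Å. The forecast of 2.02 Å for C9-C1 was 0.12 Å too long, which counts as a hit.

How far have the bonds come? A word on the measures: charges are IAO charges and bond orders are Wiberg bond orders in the IAO basis, at B3LYP-D3(BJ)/def2-SVP. At the saddle point the calculation finds a bond order of 0.52 for C1-C2 at the transition state and a bond order of 0.53 for C9-C1. Counted as progress, C1-C2 has covered 52% of the way to its product bond order, and C9-C1 has covered 45% of the way to its product bond order. The framework beneath the migrating carbon has a bond order of 1.12 for C9-C8 and a bond order of 1.21 for C8-C2. For the pair of bonds to C1, the two forming and breaking bonds have made 48% of their change in bond order on average. Regarding the place of the saddle point on the path, the blind forecast that the transition state would be central holds: this is a central transition state.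

How does the path run as a whole? Along the path the bonds change in one stage, and along the path C1-C2 and C9-C1 change together.

What does the migration return in energy? For the convention, what follows is electronic energy at ωB97M-V/def2-TZVP on geometries from B3LYP-D3(BJ)/def2-SVP in the gas phase wherever nothing else is named, with each barrier counted from the minimum at the reactant end of the path. Across the step the computed result is a -6.1 kcal/mol reaction energy in electronic energy between the minima at the two ends of the path at ωB97M-V/def2-TZVP//B3LYP-D3(BJ)/def2-SVP in the gas phase.

How high is the climb? The geometry level itself yields a 43.0 kcal/mol barrier in electronic energy above the minimum at the reactant end of the path at B3LYP-D3(BJ)/def2-SVP in the gas phase. A second functional on the same structures has a 44.3 kcal/mol barrier in electronic energy above the minimum at the reactant end of the path at M06-2X/def2-TZVP//B3LYP-D3(BJ)/def2-SVP in the gas phase. The reference treatment arrives at a 45.1 kcal/mol barrier in electronic energy above the minimum at the reactant end of the path at ωB97M-V/def2-TZVP//B3LYP-D3(BJ)/def2-SVP in the gas phase. Set against that value, the blind forecast of 37.0 kcal/mol for the barrier in electronic energy above the minimum at the reactant end of the path at ωB97M-V/def2-TZVP//B3LYP-D3(BJ)/def2-SVP in the gas phase was 8.1 kcal/mol too low.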